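What could the forecaster see? It could see the two structures, the bonds that change, the level and the medium. It could see no number of the calculation. I begin where it began, with the drawing.

The step is `[cH:11]1[cH:3][cH:7][n:5][n:2][cH:1]1.CC[C:4](C)=[CH2:8]>>CC[C@:4]1(C)[C@H:1]2[CH:11]=[CH:3][C@H:7]([N:5]=[N:2]2)[CH2:8]1`. The step drawn here, read from left to right, is a Diels-Alder reaction of an azine with an alkene. Partner A is `[cH:11]1[cH:3][cH:7][n:5][n:2][cH:1]1`, which bears C1, N2, C3, N5, C7 and C11, and partner B is `[CH2:8]=[C:4](C)CC`, which bears C4 and C8.

I read the drawing atom by atom. Partner A is a six-membered ring with two neighbouring nitrogens. N2 and N5 are bonded to each other. C1 sits between N2 and C11. C7 sits between N5 and C3. C3 and C11 are bonded to each other, which closes the ring. Partner B has a double bond between C4 and C8. C4 carries a methyl group and an ethyl group. C8 is a bare methylene end.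

Now the product. Two bonds form: C7-C8 and C1-C4. C1 and C7 end up joined by three bridges: N2 and N5 in one, C11 and C3 in another, C4 and C8 in the third. N5-N2 rises to a double bond. C11-C3 rises to a double bond. C8-C4 drops to a single bond. That much is plain from the drawing, and I commit to it.

Next comes the forecaster's reasoning. The forecaster reasoned that partner A would be the electron-poor side and partner B the electron-rich side. The forecaster thought C1 and C7 would be electronically alike. It concluded that partner B would decide how the two new bonds differ. The forecaster reasoned that the alkyl groups on C4 would push electron density toward C8. It expected C8 to be the more nucleophilic end. The forecaster argued that C4 would be crowded and would build up partial positive character. It expected C7-C8 to be well advanced at the transition state and C1-C4 to stay considerably longer.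

On the energy, the forecaster reasoned that the barrier would have to pay for disrupting the aromatic ring. It judged that the new bonds and the matched partners would repay that cost only in part. It expected partner B to bring no strong donor to ease the climb. The forecaster argued that the ring would lose its aromatic character only gradually. It expected a central transition state overall.

Now I turn to the calculation, one bond at a time. The product carries C7-C8 measuring 1.56 Å at the product end of the path. The saddle point carries C7-C8 measuring 2.05 Å at the transition state. The forecast of 2.15 Å for C7-C8 came out 0.10 Å too long, which counts as a hit.

I do the same for the other new bond. The product carries C1-C4 measuring 1.58 Å at the product end of the path. The saddle point carries C1-C4 measuring 2.21 Å at the transition state. The forecast of 2.55 Å for C1-C4 came out 0.34 Å too long. Side by side, C7-C8 at the transition state, 2.05 Å, is shorter than C1-C4, 2.21 Å.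

Lengths are one measure. I want bonding as well. Charges are IAO charges and bond orders are Wiberg bond orders in the IAO basis, at B3LYP-D3(BJ)/def2-SVP. The two new bonds show C7-C8 with a bond order of 0.47 at the transition state and C1-C4 with a bond order of 0.37. The old double bond of partner B shows C8-C4 with a bond order of 1.41.

I walk round the ring next. The nitrogen pair and the far carbon pair show N5-N2 with a bond order of 1.66 and C11-C3 with a bond order of 1.62. Around the nitrogens I find C7-N5 with a bond order of 1.19 and N2-C1 with a bond order of 1.23. On the carbon side I find C3-C7 with a bond order of 1.20 and C11-C1 with a bond order of 1.23.

How far have the new bonds come? C7-C8 has covered 49% of the way to its product bond order, and C1-C4 has covered 40% of the way to its product bond order. The two forming bonds have made 45% of their change in bond order on average. The pair shows a synchronicity of 0.90 at the transition state. The blind forecast that the transition state would be central holds: the transition state is central. The path has a single stage.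

Which pair of frontier orbitals should I look at? The gap from the HOMO of partner B to the LUMO of partner A at B3LYP-D3(BJ)/def2-SVP, 5.1 eV, is smaller than the gap from the HOMO of partner A to the LUMO of partner B at B3LYP-D3(BJ)/def2-SVP, 6.8 eV. I check the charge on each partner. Partner A has taken up 0.11 e of charge at the transition state, and partner B has given up 0.11 e of charge at the transition state.

Now I put energies on all this. Energies are given in electronic energy at ωB97M-V/def2-TZVP//B3LYP-D3(BJ)/def2-SVP in the gas phase, unless something else is named, and a barrier is counted from the separated molecules. Each partner pays a distortion price, and the electronic distortion energy of partner A at B3LYP-D3(BJ)/def2-SVP in the gas phase, 28.0 kcal/mol, is larger than that of partner B, 16.1 kcal/mol. Once distorted, the two partners meet with an electronic interaction energy of -20.1 kcal/mol between the two distorted partners at the transition state at B3LYP-D3(BJ)/def2-SVP in the gas phase. For the step as a whole I note a reaction energy in electronic energy between the separate, relaxed molecules of the two sides at ωB97M-V/def2-TZVP//B3LYP-D3(BJ)/def2-SVP in the gas phase that comes to -10.6 kcal/mol.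

One question remains: how high is the climb? The calculation gives a barrier in electronic energy above the separated molecules at B3LYP-D3(BJ)/def2-SVP in the gas phase that comes to 24.1 kcal/mol. The figure I settle on is a barrier in electronic energy above the separated molecules at ωB97M-V/def2-TZVP//B3LYP-D3(BJ)/def2-SVP in the gas phase that comes to 27.4 kcal/mol. The blind forecast of 30.0 kcal/mol for the barrier in electronic energy above the separated molecules at ωB97M-V/def2-TZVP//B3LYP-D3(BJ)/def2-SVP in the gas phase came out 2.6 kcal/mol too high.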